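`COC(=O)C[N+:7]([B-:1](F)(F)[CH2:2][CH:3]=[CH2:4])=[CH2:8]`

I start with the ring of six atoms in which the bonds change: B1, C2, C3, C4, C8 and N7. The step as drawn is `COC(=O)C[N+:7]([B-:1](F)(F)[CH2:2][CH:3]=[CH2:4])=[CH2:8]>>COC(=O)C[N:7]([B:1](F)F)[CH2:8][CH2:4][CH:3]=[CH2:2]`. The step drawn here, read from left to right, is a transfer of the allyl group from boron to the imine carbon within the adduct of an allylborane with an imine, over a ring of six, giving an aminoborane.

I read the left side now. B1 carries two fluorines, N7 and the allyl chain through C2. N7 carries B1, a double bond to C8, and a methylene that leads to the methyl ester. The formal charges sit on these two neighbours: plus on N7, minus on B1. C8 is a methylene end, and C4 is the alkene end of the allyl chain. The right side has neither formal charge.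

I commit to the drawn changes. C4-C8 forms. C2-B1 breaks. C3-C2 rises to a double bond. C4-C3 drops to a single bond. N7-C8 drops to a single bond. B1-N7 is drawn single on both sides.

The questions are clear. How long are C4-C8 and C2-B1 at the saddle point? Do they move as one, or in separate stages? Where does the saddle point lie between the two ends? How high is it?

I go to the saddle point. It has a single imaginary frequency of 433i cm-1. The ring there is a boat. The two bonds in question measure 2.13 Å for C4-C8 and 1.88 Å for C2-B1 at the transition state. For scale, I set beside them a C2-B1 distance of 1.63 Å at the reactant end of the path and a C4-C8 distance of 1.54 Å at the product end of the path.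

Next I count progress. Here charges are IAO charges and bond orders are Wiberg bond orders in the IAO basis, at B3LYP-D3(BJ)/def2-SVP. At this point C4-C8 stands at 43% of its change in bond order at the transition state, and C2-B1 stands at 37% of its change in bond order. The two forming and breaking bonds have made 40% of their change in bond order on average, with a synchronicity of 0.92 at the transition state. This is an early transition state.

Do the two bonds move as one? Along the path C4-C8 and C2-B1 change together, and the path has a single stage.

I check the other ring bonds. The optimised structure has C3-C2 with a bond order of 1.35 at the transition state, C4-C3 with a bond order of 1.47 and N7-C8 with a bond order of 1.39. What about the bond between boron and nitrogen, drawn single throughout? The same structure has B1-N7 with a bond order of 0.88.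

What happens at C8, the atom that takes the new bond? I read -0.03 e on C8 at the reactant end of the path and -0.09 e on C8 at the transition state.

Now the height. For the energies, unless the sentence names something else, read every energy as electronic energy at B3LYP-D3(BJ)/def2-TZVP on geometries from B3LYP-D3(BJ)/def2-SVP in the gas phase and every barrier as measured from the reactant at its lowest located minimum. The step has to clear a barrier of 11.4 kcal/mol at B3LYP-D3(BJ)/def2-TZVP//B3LYP-D3(BJ)/def2-SVP in the gas phase, in electronic energy, above the reactant at its lowest located minimum.

Does a continuum medium move that height? At B3LYP-D3(BJ)/def2-SVP, in electronic energy, the SMD (solvation model based on density) continuum model of acetonitrile in place of the gas phase moves the barrier, counted from the reactant at its lowest located minimum, by 0.2 kcal/mol: the two values count as about the same.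

Where does the step end? The calculation places it at a reaction energy of -26.3 kcal/mol at B3LYP-D3(BJ)/def2-TZVP//B3LYP-D3(BJ)/def2-SVP in the gas phase, in electronic energy, between the reactant and the product, each at its lowest located minimum.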